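`[CH3:9][OH:7].FC(F)(F)Oc1cccc([CH:6]=[O:8])c1`

What sits at the reacting atoms? The aldehyde carbon C6 is bonded to a benzene ring and double-bonded to O8, and a trifluoromethoxy group stands meta to it on that ring. In the other partner, methanol, the carbon C9 bears O7 and the hydrogen H9, and O7 bears the hydrogen H7.

Which bonds change? The step as drawn is `[CH3:9][OH:7].FC(F)(F)Oc1cccc([CH:6]=[O:8])c1>>[CH2:9]=[O:7].FC(F)(F)Oc1cccc([CH2:6][OH:8])c1`. H9 moves from C9 to C6, and H7 moves from O7 to O8. H9-C9 and O7-H7 break, and H9-C6 and H7-O8 form. C9-O7 rises to a double bond, and C6-O8 drops to a single bond.

The step drawn here, read from left to right, is an uncatalysed transfer of two hydrogens from an alcohol to a carbonyl group.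

How hard should this be from the structures alone? The forecaster reasoned that the transfer would be difficult with no catalyst to polarise either partner. It thought H9 would have to leave a weakly activated carbon. It expected a tight transition state with charge separation. The forecaster concluded that the climb would be a hard one.

Where should the step end? The forecaster reasoned that turning methanol into formaldehyde would cost more than reducing the aryl aldehyde would recover. It expected the exchange to end uphill of the complex.

How high is the saddle point? The level is ωB97M-V/def2-TZVP//B3LYP-D3(BJ)/def2-SVP in the gas phase and the energies are given in electronic energy, unless something else is named; a barrier is counted from the complex of the two partners. The calculation finds a 38.7 kcal/mol barrier in electronic energy above the complex of the two partners at ωB97M-V/def2-TZVP//B3LYP-D3(BJ)/def2-SVP in the gas phase. The blind forecast of 45.0 kcal/mol for the barrier in electronic energy above the complex of the two partners at ωB97M-V/def2-TZVP//B3LYP-D3(BJ)/def2-SVP in the gas phase came out 6.3 kcal/mol too high.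

What becomes of that number in the other kinds of energy? Zero-point energy enters with a 34.3 kcal/mol barrier in electronic energy with zero-point energy above the complex of the two partners at ωB97M-V/def2-TZVP//B3LYP-D3(BJ)/def2-SVP in the gas phase. Enthalpy comes next, with a 33.2 kcal/mol barrier in enthalpy above the complex of the two partners at ωB97M-V/def2-TZVP//B3LYP-D3(BJ)/def2-SVP in the gas phase. Free energy then stands at a 36.3 kcal/mol barrier in free energy (harmonic, 1 atm) above the complex of the two partners at ωB97M-V/def2-TZVP//B3LYP-D3(BJ)/def2-SVP in the gas phase.

The treatment of low modes after Grimme gives each vibration an entropy between that of a harmonic oscillator and that of a free rotor, closer to the rotor the softer the vibration, while zero-point energy and enthalpy stay harmonic. That treatment leaves a 35.9 kcal/mol barrier in free energy (low modes after Grimme, 1 atm) above the complex of the two partners at ωB97M-V/def2-TZVP//B3LYP-D3(BJ)/def2-SVP in the gas phase. The standard state comes next, with a 36.3 kcal/mol barrier in free energy (harmonic, 1 M) above the complex of the two partners at ωB97M-V/def2-TZVP//B3LYP-D3(BJ)/def2-SVP in the gas phase and a 35.9 kcal/mol barrier in free energy (low modes after Grimme, 1 M) above the complex of the two partners at ωB97M-V/def2-TZVP//B3LYP-D3(BJ)/def2-SVP in the gas phase.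

Where does the step lead? The path has a reaction energy in electronic energy between the minima at the two ends of the path at B3LYP-D3(BJ)/def2-SVP in the gas phase that comes to 9.2 kcal/mol. It also has a reaction energy in electronic energy between the minima at the two ends of the path at ωB97M-V/def2-TZVP//B3LYP-D3(BJ)/def2-SVP in the gas phase that comes to 6.1 kcal/mol. The blind forecast of 5.0 kcal/mol for the reaction energy in electronic energy between the minima at the two ends of the path at ωB97M-V/def2-TZVP//B3LYP-D3(BJ)/def2-SVP in the gas phase came out 1.1 kcal/mol too low, which counts as a hit.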